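`CCC[C:5]#[N+:8][S-:1].COC(=O)[C:4]#[N:2]`

We have two bonds to make on this board, C5-N2 and S1-C4, in `CCC[C:5]#[N+:8][S-:1].COC(=O)[C:4]#[N:2]>>CCC[c:5]1[n:8][s:1][c:4](C(=O)OC)[n:2]1`. No bond is drawn as breaking. What we do see is C5-N8 and N2-C4, each drawn triple on the left and each a ring bond on the right.

Let us walk round the left-hand side slowly. In `CCC[C:5]#[N+:8][S-:1]` the carbon C5 carries the propyl chain and is joined to N8, and N8 is joined to S1. The formal plus charge stands on N8, the formal minus charge on S1. In `COC(=O)[C:4]#[N:2]` the carbon C4 carries the ester group and is joined to N2. So C5 and S1 are the two ends of one partner, and C4 and N2 are the two atoms of the other. The labels tell us which atom meets which: C5 meets N2, and S1 meets C4.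

The product `CCC[c:5]1[n:8][s:1][c:4](C(=O)OC)[n:2]1` holds a five-membered ring. Going round it we read S1, C4, N2, C5, N8 and back to S1. The propyl chain and the ester group both stand on ring carbons.

As drawn, from left to right, this step is a 1,3-dipolar cycloaddition of a nitrile sulfide to a cyano group.

We settle our conventions now, while the board is still free of energies. For everything below, unless the sentence names something else, read every energy as electronic energy at B3LYP-D3(BJ)/def2-SVP in the gas phase and every barrier as measured from the complex of the two partners. For the bonds, the bond orders are of Wiberg's kind, in the IAO basis.

We have a path to follow, from the two partners toward the ring. How high is the saddle point on it? The calculation finds a 9.1 kcal/mol barrier in electronic energy above the complex of the two partners at B3LYP-D3(BJ)/def2-SVP in the gas phase. Beside it stands an 11.4 kcal/mol barrier in electronic energy above the complex of the two partners at ωB97M-V/def2-TZVP//B3LYP-D3(BJ)/def2-SVP in the gas phase.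

Where does that saddle point lie along the way? 32% of the stretch of the path in which the bonds change lies before the transition state. There we watch C5-N2 and S1-C4, and once 32% of the stretch of the path in which the bonds change lies behind, the electronic energy at B3LYP-D3(BJ)/def2-SVP in the gas phase has come to 9.1 kcal/mol above the complex of the two partners; C5-N2 measures 2.08 Å (bond order 0.29), S1-C4 measures 2.58 Å (0.26).

How far have the two forming bonds come at that transition state? At the transition state the two forming bonds stand, on average, at 22% of their change in bond order; under 40% counts as early and over 60% as late, so it is early; the per cent of the stretch measures something else, the place on the way. Along the path the bonds change in one stage.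

Then we look again at C5-N2 and S1-C4, and once 98% of the stretch of the path in which the bonds change lies behind, the electronic energy at B3LYP-D3(BJ)/def2-SVP in the gas phase has come to 37.8 kcal/mol below the complex of the two partners; C5-N2 measures 1.40 Å (bond order 1.19), S1-C4 measures 1.84 Å (1.08). The point at 98% of that stretch is not the path's end: its energy stands 9.5 kcal/mol above the minimum at the product end of the path. In the calculation, the whole step carries a reaction energy of -47.3 kcal/mol in electronic energy between the minima at the two ends of the path at B3LYP-D3(BJ)/def2-SVP in the gas phase.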